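As drawn in `[H]/[N:5]=[C:2](/[C:4](C)=[CH:3]/C)[NH:1]N>>C[CH:3]([C:4](C)=[C:2]=[NH:5])[NH:1]N`, the reactant carries a hydrazino group on C2 and one methyl group on each of C4 and C3. A carbon-nitrogen bond forms, a carbon-nitrogen bond breaks, a carbon-carbon single bond becomes a double bond and a carbon-carbon double bond becomes a single bond: this pattern the step shares with the other members of its class, steps that start from one molecule, all from two public data sets, all recomputed at one level. Membership goes by the changing bonds and by which of them share an atom, not by what else the molecule bears; the largest member has 9 non-hydrogen atoms. The reactant is an open-chain amidrazone. Besides the hydrazino group, C2 holds N5 by a double bond and C4 by a single bond, and N5 bears one hydrogen. The hydrazino group is attached through N1, which bears one hydrogen and a terminal amino group. C4 and C3 share a double bond, and C3 bears one hydrogen. In the step, N1-C3 forms and N1-C2 breaks, and the hydrazino group thereby passes from C2 to C3. C4-C3 drops to a single bond, and C2-C4 rises to a double bond. At the saddle point four of the five labelled atoms form a ring, and the other labelled atom lies outside it. The product is a ketenimine, and new in it are the cumulated double bonds that run from C4 through C2 to N5: C2 bears neither hydrogen nor any other substituent, and C3 is a saturated carbon bearing hydrogen, methyl and N1. In this class one molecule passes through the saddle point; its barriers here are measured from the minimum at the reactant end of the path, at B3LYP-D3(BJ)/def2-SVP, gas phase, on that level's own geometries and harmonic frequencies. At absolute zero the vibrations still hold energy, the zero-point energy; its change up to the saddle point corrects the electronic barrier. This step has an electronic barrier of 62.5 kcal/mol; with zero-point energy it stands at 60.5 kcal/mol: a correction of -2.0 kcal/mol. Four in five of 165 counted steps of the class show a correction from -2.9 kcal/mol to -1.1 kcal/mol, median -1.8 kcal/mol; this step's correction lies inside that range. The rule to carry over: electronic barrier less 1.8 kcal/mol gives the barrier with zero-point energy, within 1.1 kcal/mol for at least four in five counted steps. Applied here the rule yields 60.7 kcal/mol, the calculation 60.5 kcal/mol; that leaves 0.2 kcal/mol, which is inside the margin.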